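`C[Si](C)(C)O/[C:3]([CH:11]=[CH2:5])=[CH:10]/[CH:7]=[CH:6]\[CH3:2]>>C[Si](C)(C)O[C:3](=[CH:11]/[CH3:5])/[CH:10]=[CH:7]\[CH:6]=[CH2:2]`

`CCOC(=O)/[C:3]([CH:11]=[CH2:5])=[CH:10]/[CH:7]=[CH:6]\[CH3:2]>>CCOC(=O)[C:3](=[CH:11]/[CH3:5])/[CH:10]=[CH:7]\[CH:6]=[CH2:2]`

As drawn, from left to right, either reaction is a [1,7]-sigmatropic hydrogen shift.

The single change between the two structures is the group on C3: a trimethylsiloxy group, bonded through its oxygen, in the trimethylsiloxy member, and an ethoxycarbonyl group, bonded through its carbonyl carbon, in the ethoxycarbonyl member. Each reactant is an open-chain heptatriene whose seven carbons run C2, C6, C7, C10, C3, C11, C5, with C2 as a methyl end, C5 as a methylene end, and double bonds at C6-C7, C10-C3 and C11-C5. In both members, H2 passes from C2 to C5 at the opposite end of the chain: the H2-C2 bond breaks and the H2-C5 bond forms. Along the chain, C2-C6 rises to a double bond, C6-C7 drops to a single bond, C7-C10 rises to a double bond, C10-C3 drops to a single bond, C3-C11 rises to a double bond and C11-C5 drops to a single bond. The varied group stands on neither carbon that exchanges the hydrogen: C3 is an inner atom of the chain, two bonds from C5 and four from C2. Each product is again a heptatriene, with C2 as its methylene end, C5 as its methyl end, and the group on C3.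

No structure is optimised anew for the other kind of energy: geometries and harmonic frequencies are those of B3LYP-D3(BJ)/def2-SVP; the numbers compared are barriers at B3LYP-D3(BJ)/def2-SVP in the gas phase; at 1.0 kcal/mol or less a gap counts as too close to call; a barrier means, for both members, the height above the reactant at its lowest located minimum; a free energy here means 298.15 K and an ideal gas at 1 atm for every molecule.

The trimethylsiloxy member's barrier stands at 24.7 kcal/mol and the ethoxycarbonyl member's at 20.7 kcal/mol in electronic energy; the ethoxycarbonyl member's is the lower by 4.0 kcal/mol.

In free energy, the trimethylsiloxy member has a barrier of 23.4 kcal/mol and the ethoxycarbonyl member one of 20.2 kcal/mol; the gap is 3.2 kcal/mol, and the lower barrier is the ethoxycarbonyl member's.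

The change from electronic energy to free energy moves the trimethylsiloxy member's barrier by -1.3 kcal/mol and the ethoxycarbonyl member's by -0.5 kcal/mol; the gap between the two, counted as the ethoxycarbonyl member's barrier less the trimethylsiloxy member's, changes from -4.0 kcal/mol to -3.2 kcal/mol, by 0.8 kcal/mol.

With 164 pairs of 66 reactions of this class counted, a barrier's move has a median size of 0.7 kcal/mol, a gap's move one of 0.3 kcal/mol, and eight of ten gaps move by no more than 0.7 kcal/mol; counted over the 102 pairs whose gap is called in electronic energy: the same order in free energy in 79, the other order in none, too close to call in 23; this pair is one of those counted.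

As for a further pair of this class, the gap in electronic energy carries over to free energy as it is, within 0.7 kcal/mol in eight cases of ten; against a gap's 0.3 kcal/mol, a barrier's own median move is 0.7 kcal/mol: twice as much or more; these numbers are on the change of the kind of energy alone, not on how true the harmonic treatment is.

This pair's own move of the gap, 0.8 kcal/mol, lies beyond the 0.7 kcal/mol of eight in ten; and the order stands: the lower barrier is the ethoxycarbonyl member's in electronic energy and in free energy.

How often such an estimate holds was counted on some computed cases of the class; for further cases it may hold less often.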